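`C1CC([C:4]2=[CH:9][CH2:1]O[CH2:5]2)C1`

Seeing the structures, the forecaster pictured H1 and H5 leaving as a pair in one concerted event while the ring reorganised. The drawn reactant, `[CH:9]1=[C:4](C2CCC2)[CH2:5]O[CH2:1]1`, is a five-membered ring of four carbons and one oxygen. The oxygen is bonded to C1 and C5, the two saturated ring carbons. C4 bears the cyclobutyl group and is joined to C9 by a double bond. The products are `[cH:1]1[cH:9][c:4](C2CCC2)[cH:5]o1` and `[H][H]`. On the way, H5-C5 breaks, C1-H1 breaks, H5-H1 forms, C5-C4 rises to a double bond, C9-C1 rises to a double bond, and C4-C9 drops to a single bond. The step drawn here, read from left to right, is a loss of dihydrogen from a five-membered ring (a 1,4-elimination across the ring).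

The forecaster judged the cyclobutyl group to be a simple alkyl substituent that could not conjugate. It expected a small effect of that group on the barrier. The ring oxygen should do little beyond holding the geometry. The forecaster reasoned that the cost of the step would lie in H5-C5 and C1-H1, since both would have to be largely broken before H5-H1 and the stabilisation of the product ring could pay for them. The forecaster expected the step to be mildly endothermic, and it reasoned that this would push the transition state somewhat past the midpoint. The forecaster argued that the cyclic and synchronous character of the event would keep H5-C5 and C1-H1 equally stretched. Both distances should reach one shared, clearly stretched value. The forecaster inferred a figure for the barrier from these costs, and it concluded that the transition state would be central.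

The calculation begins with the shape of the route: the path runs in one stage. The optimised reactant has an H5-C5 distance of 1.11 Å at the reactant end of the path and a C1-H1 distance of 1.11 Å. The saddle point has an H5-C5 distance of 1.51 Å at the transition state; the forecast of 1.40 Å for H5-C5 is 0.11 Å shorter than the calculated value. On the other ring carbon, the same structure has a C1-H1 distance of 1.51 Å. The forecast of 1.40 Å for C1-H1 is 0.11 Å shorter than the calculated value. H5-C5 at the transition state, 1.51 Å, and C1-H1, 1.51 Å, are about the same. The new bond between the two hydrogens shows an H5-H1 distance of 1.06 Å at the transition state, and the path ends with an H5-H1 distance of 0.76 Å at the product end of the path.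

Distances give one view of the saddle point, and electron counts give another. By bond order is meant the Wiberg bond order in the IAO basis, by charge the IAO charge, at B3LYP-D3(BJ)/def2-SVP. The three bonds that form or break carry a bond order of 0.46 for H5-C5 at the transition state, a bond order of 0.46 for C1-H1 and a bond order of 0.42 for H5-H1. In the ring, the carbon framework shows a bond order of 1.22 for C5-C4, a bond order of 1.25 for C9-C1 and a bond order of 1.59 for C4-C9. H5-C5 has covered 50% of the way to its product bond order, and C1-H1 has covered 51% of the way to its product bond order. H5-H1 has covered 43% of the way to its product bond order. At the transition state, C1-H1 and H5-C5 are about equally far along, and along the path C1-H1 and H5-C5 change together. The three forming and breaking bonds have made 48% of their change in bond order on average at the transition state, with a synchronicity of 0.94 at the transition state. On the position of the saddle point along the path, the blind forecast that the transition state would be central holds: this is a central transition state.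

The charges on the departing hydrogens come next. H5 bears 0.12 e on H5 at the reactant end of the path and 0.00 e on H5 at the transition state. H1 bears 0.12 e on H1 at the reactant end of the path and 0.00 e on H1 at the transition state. The carbons that release them show -0.03 e on C5 at the reactant end of the path and 0.00 e on C5 at the transition state, and on the opposite side of the oxygen -0.03 e on C1 at the reactant end of the path and 0.01 e on C1 at the transition state.

The motion that carries the system across the saddle point is the next question. The structure has a single imaginary frequency of 1580i cm-1. Of the stretching of the three forming and breaking bonds in the imaginary mode, H5-H1 makes up 52%. Of the stretching of the three forming and breaking bonds in the imaginary mode, H5-C5 makes up 24%. Of the stretching of the three forming and breaking bonds in the imaginary mode, C1-H1 makes up 24%.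

What remains is the height of the climb. Barriers are counted from the minimum at the reactant end of the path; unless something else is named they are given in electronic energy with zero-point energy, in the gas phase, at ωB97M-V/def2-TZVP//B3LYP-D3(BJ)/def2-SVP. Continuum surroundings enter first. Going from the gas phase to the SMD (solvation model based on density) continuum model of acetonitrile at B3LYP-D3(BJ)/def2-SVP, in electronic energy, moves the barrier, counted from the reactant at its lowest located minimum, by 0.1 kcal/mol, which counts as about the same. Going from the gas phase to the SMD (solvation model based on density) continuum model of toluene at B3LYP-D3(BJ)/def2-SVP, in electronic energy, moves the barrier, counted from the reactant at its lowest located minimum, by 0.2 kcal/mol, which counts as about the same. The choice of functional and basis set comes last. Keeping the structures of the saddle point and of the minima on both sides as B3LYP-D3(BJ)/def2-SVP gave them, the barrier in electronic energy with zero-point energy above the minimum at the reactant end of the path in the gas phase is 46.6 kcal/mol at B3LYP-D3(BJ)/def2-SVP, 48.3 kcal/mol at B3LYP-D3(BJ)/def2-TZVP, 45.7 kcal/mol at PBE0-D3(BJ)/def2-SVP, 51.1 kcal/mol at ωB97X-D/6-311+G(d,p) and 49.4 kcal/mol at ωB97M-V/def2-TZVP. The blind forecast of 47.0 kcal/mol for the barrier in electronic energy with zero-point energy above the minimum at the reactant end of the path at ωB97M-V/def2-TZVP//B3LYP-D3(BJ)/def2-SVP in the gas phase lies 2.4 kcal/mol under the calculated value.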